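Let us begin with what the forecaster could see and what it could not. It had the drawn structures, the list of bonds that change, and the question asked of it. It had no energy, no length and no bond order from any calculation. You are in the same position for the next few minutes, so look at the reaction with me: `C[CH:6]=[O:2].C/[C:9](N)=[CH:7]\[CH3:5]>>C[CH2:6][O:2][C:9](C)(N)[CH:7]=[CH2:5]`.

Who is who? Partner A is `[CH3:5]/[CH:7]=[C:9](\C)N`, which bears C5, C7, H5 and C9, and partner B is `C[CH:6]=[O:2]`, which bears O2 and C6. Read the labels slowly. H5 sits on C5, the methyl end of the enamine chain. C5 is joined to C7, and C7 is joined by a double bond to C9, which carries the amino group and a methyl group. In the aldehyde, C6 and O2 share the carbonyl double bond. Now the changes. H5-C6 forms, C9-O2 forms, and C5-H5 breaks. Alongside them, C5-C7 rises to a double bond, C9-C7 drops to a single bond, and C6-O2 drops to a single bond. Count the reacting atoms round the loop and you find six, so the hydrogen is handed over within a ring of six atoms.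

What did the forecaster make of this? The forecaster reasoned that the hydrogen would travel to the carbonyl carbon much like a hydride, while the oxygen would close onto the carbon that bears nitrogen. It expected positive character to build at C9 as the hydrogen leaves, and it thought that the nitrogen lone pair would steady that carbon. The forecaster argued that the hydrogen would be reluctant to leave an ordinary methyl group, and that the new bond to oxygen would have to be made at a carbon becoming fully substituted. From this it expected a barrier above that of an ordinary carbonyl ene reaction. For the geometry, the forecaster pictured the hydrogen roughly midway between its two carbons. It expected the bond from C9 to oxygen to be still long, since the amino group should let C9 wait for the oxygen. With both features in mind, the forecaster concluded that the transition state would be central.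

Now to the calculation, and geometry comes before energy. Where is the hydrogen at the saddle point? The optimised structure has H5-C6 measuring 1.28 Å at the transition state, and C5-H5 measuring 1.51 Å. On that hydrogen-to-carbon distance, the forecast of 1.40 Å for H5-C6 is 0.12 Å longer than the calculated value and counts as a hit.

And the oxygen? The same structure shows C9-O2 measuring 2.10 Å. The forecast of 1.98 Å for C9-O2 is 0.12 Å shorter than the calculated value and counts as a hit.

Lengths tell you where the atoms are; bond orders tell you how much bonding has changed. A word on definitions: by bond order is meant the Wiberg bond order in the IAO basis, by charge the IAO charge, at B3LYP-D3(BJ)/def2-SVP. For the hydrogen transfer, C5-H5 stands at 65% of its change in bond order at the transition state, and H5-C6 stands at 61% of its change in bond order. For the bond to oxygen, C9-O2 stands at 30% of its change in bond order. You can also ask which stretches make up the motion across the saddle point. The vibrational analysis yields a single imaginary frequency of 775i cm-1, and of the stretching of the three forming and breaking bonds in the imaginary mode, C5-H5 makes up 56%. Over all three bonds, the three forming and breaking bonds have made 52% of their change in bond order on average at the transition state. Where does that place the saddle point along the path? The blind forecast that the transition state would be central holds: the saddle point is central.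

Only the height of the climb remains, and you need a convention before any energy means anything: barriers are counted from the complex of the two partners; unless something else is named they are given in electronic energy, in the gas phase, at ωB97M-V/def2-TZVP//B3LYP-D3(BJ)/def2-SVP. One figure to set down on the way is a barrier in electronic energy above the separated molecules at B3LYP-D3(BJ)/def2-SVP in the gas phase that comes to 28.9 kcal/mol. At that same geometry you can split the energy between the two molecules, and the electronic distortion energy of partner B at B3LYP-D3(BJ)/def2-SVP in the gas phase, 19.9 kcal/mol, is smaller than that of partner A, 45.9 kcal/mol. Against that cost stands an electronic interaction energy of -37.0 kcal/mol between the two distorted partners at the transition state at B3LYP-D3(BJ)/def2-SVP in the gas phase. The ends of the path are separated by a 1.4 kcal/mol reaction energy in electronic energy between the minima at the two ends of the path at ωB97M-V/def2-TZVP//B3LYP-D3(BJ)/def2-SVP in the gas phase. How high is the climb from the complex, then? The calculation arrives at a barrier in electronic energy above the complex of the two partners at ωB97M-V/def2-TZVP//B3LYP-D3(BJ)/def2-SVP in the gas phase that comes to 42.7 kcal/mol. As to that height, the blind forecast of 36.0 kcal/mol for the barrier in electronic energy above the complex of the two partners at ωB97M-V/def2-TZVP//B3LYP-D3(BJ)/def2-SVP in the gas phase lies 6.7 kcal/mol under the calculated value.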